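At the reactant end of the path, before any bond has started to change, which molecules stand there? The reaction as drawn is `CC(C)/[CH:8]=[S+:4]/[O-:7].Clc1cccc([CH:2]=[CH2:3])c1>>CC(C)[C@@H:8]1[S:4][O:7][CH2:3][C@H:2]1c1cccc(Cl)c1`. As drawn, from left to right, this step is a 1,3-dipolar cycloaddition of a sulfine (a thiocarbonyl oxide) to an alkene.

What does the sulfine bring? Its reacting part is a chain of three atoms: C8, S4 and O7. C8 is drawn with a double bond to S4, and S4 with a single bond to O7. The formal charges stand on this chain, plus on S4 and minus on O7, and the molecule as a whole is neutral.

What does the alkene bring? It brings two carbons, C2 and C3, joined by a double bond. C3 is a methylene end, with two hydrogens and no other group. C2 carries one hydrogen and a phenyl ring, and that ring bears a chlorine at the meta position relative to C2.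

Which groups stand on the reacting atoms of the sulfine? C8 carries one hydrogen and an isopropyl group, attached through the branching carbon of that group. S4 and O7 carry no group at all.

Which bonds form? Two do, in the same step. C8-C2 forms and links the isopropyl-bearing carbon to the aryl-bearing carbon. O7-C3 forms and links the oxygen to the methylene end.

What becomes of the bonds already there? C8-S4 drops to a single bond, and C2-C3 drops to a single bond. S4-O7 is drawn as a single bond on both sides of the arrow, and the formal charges on S4 and O7 are gone from the product. No bond breaks as drawn: every atom keeps the neighbours it had.

What does the product look like? It is a closed, uncharged ring that runs from C8 through S4, O7, C3 and C2 and back to C8. S4 and O7 are joined to each other in that ring. The isopropyl group stays on C8 and the chlorophenyl ring stays on C2, and these two neighbouring carbons are both stereocentres as drawn.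

What shape does the transition state have? It is exo, and there the reacting atoms form a ring of five atoms.

A bond's progress is the share made of its change in Wiberg bond order from end to end of the path; the energies, electronic, in the gas phase, at B3LYP-D3(BJ)/def2-SVP, count from the complex of the two partners. The barrier comes to 18.8 kcal/mol, the reaction energy to -30.8 kcal/mol. At the saddle point C8-C2 measures 2.33 Å (bond order 0.33) and O7-C3 measures 2.01 Å (bond order 0.41).

At the saddle point the two forming bonds have come 37% of their way on the mean; its class, 299 steps computed alike, has a median of 37%, with eight of ten from 33% to 39%: this step lies inside that span. These steps split at their median reaction energy, -30.6 kcal/mol: the more downhill half has its saddle points at a median of 36%, the other half at 38%: in this class the bonds have come less far at the saddle points of the more downhill steps; this step is of the more downhill half. Three classes computed alike, in the order of their median reaction energies, each with that median and with the median of how far the bonds have come at its saddle points: a 1,3-dipolar cycloaddition of a sulfine (a thiocarbonyl oxide) to an alkyne, 405 steps: -57.5 kcal/mol, 30%; this step's class, 299 steps: -30.6 kcal/mol, 37%; a [2+2] cycloreversion of a cyclobutanone to a ketene and an alkene, 32 steps: +22.7 kcal/mol, 52%. Within 4 points of the median of this step's class: there lie eight of ten or more of its steps, and so much a next step of the class has to allow for; less far the more downhill that next step is. The def2-SVP basis is too small for the bonds of oxidised sulfur. On the same geometries the more reliable ωB97M-V/def2-TZVP gives this step a barrier of 25.5 kcal/mol and a reaction energy of -26.9 kcal/mol. At ωB97M-V/def2-TZVP the median reaction energy for this step's class would be about -27 kcal/mol in place of -30.6 kcal/mol. At ωB97M-V/def2-TZVP the median reaction energy for the 1,3-dipolar cycloaddition of a sulfine to an alkyne would be about -50 kcal/mol in place of -57.5 kcal/mol.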